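What has to be known before anything else is what stands on the page: `c1(c(O)c2c([C@H](OC2=O)[C@H](C)[OH:6])cc1O)C.C1CN(c2cc[n+:8](cc2)[C:1](C(C)C)=O)CC1.O=C([O-:7])C(C)C>>c1c(O)c(c(c2C(O[C@H]([C@@H]([O:6][C:1](C(C)C)=O)C)c12)=O)O)C.CC(C)C([OH:7])=O.C1CCCN1c1cc[n:8]cc1`. The forecaster thought first of a tight ion pair with the isobutyrate close to the cationic ring. What happens here is an acyl transfer from an acyl pyridinium ion to an alcohol, with a carboxylate taking the proton. The forecaster was shown the drawings, the changing bonds, the method and the questions, and no number.

What can be read off the drawing? The substrate carries a secondary hydroxyl group, O6-H6, on its side chain. The isobutyryl pyrrolidinopyridinium bears its positive charge on the ring nitrogen N8, which is bonded to the acyl carbon C1. The isobutyrate bears its negative charge on O7. In the products O6 is bonded to C1, O7 is bonded to the former H6, and N8 is a neutral ring nitrogen.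

How high should the barrier be? The forecaster reasoned that charge attraction should strongly stabilize the starting ion pair. It argued that the pyrrolidino group should donate into the ring, making C1 less electrophilic and N8 a poorer leaving group. It also argued that the isobutyrate should be a very strong base in the gas phase, and that its pull on H6 should make O6 alkoxide-like and highly nucleophilic. The forecaster concluded that these opposing pulls should fix one figure for the barrier.

What should the highest point look like? The forecaster pictured proton transfer largely complete as O6 bonded to C1. It reasoned that a bare alkoxide-like oxygen should be a poor thing to develop beside a strong carboxylate base, and that H6 should therefore stand close to O7, but this reasoning is mistaken, since moving H6 toward O7 is what makes O6 alkoxide-like. The forecaster expected C1 to pyramidalize toward a tetrahedral arrangement. It reasoned that a cationic ring on a tetrahedral carbon should be a very good leaving group, and that C1-N8 should be clearly stretched but unbroken.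

Before any of this can be tested, what do the numbers rest on? Behind the coordinates and energies stands a neural network potential, OrbMol v2. The potential mimics ωB97M-V/def2-TZVPD. The electronic energies were corrected by a small network taught on related steps at the potential's target DFT level. As a convention, barriers are counted from the minimum at the start of the path, as gas-phase electronic energy; at the reactant end the molecules lie together as a single complex.

How much energy does the step ask for? The reactants face a 10.1 kcal/mol barrier. The blind forecast of 13.0 kcal/mol for the barrier turned out 2.9 kcal/mol too high. And the balance of the whole step? Here the calculation shows a -13.2 kcal/mol reaction energy, between the path's two minima, the products staying together as one complex. One conformer and arrangement of the partners was followed, and a lower one is not ruled out.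

Next comes the saddle point itself, and the question of how far each bond has changed. For what follows, GFN2-xTB gave the bond orders, of Wiberg's kind.

Where does the proton stand? The reactant has O6-H6 of length 0.99 Å at the path's reactant end. The optimised saddle point shows O6-H6 measuring 1.20 Å at the transition state beside H6-O7 of length 1.21 Å in the transition structure. The guess of 1.10 Å for H6-O7 turned out 0.11 Å too short. The product has H6-O7 measuring 0.98 Å at the product end. In bond orders, the saddle point shows O6-H6 with a bond order of 0.39 at the transition state and H6-O7 with a bond order of 0.43.

What of the new bond to the acyl carbon? The computed saddle point gives O6-C1 of length 2.06 Å at the saddle, with O6-C1 with a bond order of 0.25. The product has O6-C1 measuring 1.35 Å at the end of the path.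

One question remains: what has happened to the bond to the ring nitrogen? Its computed strength at the transition state is given by C1-N8 with a bond order of 0.85 at the transition state. The reactant has C1-N8 at 1.46 Å at the reactant end, and the saddle point has C1-N8 at 1.51 Å at the saddle point. The forecast of 1.75 Å for C1-N8 turned out 0.24 Å too long. Zero-point energy is left out of the electronic energies, while a hydrogen moves in this step. The drawing leaves out a hydrogen bond from the former H6 to an ester oxygen, present at the end. At the end of this path the pyridine has left the carbon; a shallow tetrahedral adduct on the way is not ruled out at the reference level.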